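`Clc1ccc([C:6]#[N+:3][S-:4])cc1.N#CC[CH:5]=[CH2:2]`

A para-chlorophenyl ring sits on C6 and a cyanomethyl group sits on C5 in the reaction `Clc1ccc([C:6]#[N+:3][S-:4])cc1.N#CC[CH:5]=[CH2:2]>>N#CC[C@H:5]1[S:4][N:3]=[C:6](c2ccc(Cl)cc2)[CH2:2]1`. As drawn, from left to right, this step is a 1,3-dipolar cycloaddition of a nitrile sulfide to an alkene. The nitrile sulfide `[S-:4][N+:3]#[C:6]c1ccc(Cl)cc1` is a chain of three atoms, C6, N3 and S4, with a triple bond between C6 and N3, a formal positive charge on N3 and a formal negative charge on S4. C6 carries no hydrogen: its one other neighbour is a carbon of the aromatic ring, and the chlorine stands para to that carbon. The alkene `[CH2:2]=[CH:5]CC#N` is terminal. C2 is an unsubstituted methylene end with two hydrogens, while C5 bears one hydrogen and the cyanomethyl group. A methylene carbon separates the cyano group from C5, and the cyano group takes no part in the bond changes as drawn; the same goes for the chlorine and the aromatic ring. The ends of the two molecules pair up in one way: the carbon end of the chain, C6, meets the methylene end C2, and the sulfur end, S4, meets the substituted carbon C5. C6-C2 forms, and S4-C5 forms. C6-N3 drops to a double bond, and C2-C5 drops to a single bond. The product `N#CC[C@@H:5]1[CH2:2][C:6](c2ccc(Cl)cc2)=[N:3][S:4]1` carries no formal charges and holds a new five-membered ring made of S4, N3, C6, C2 and C5. In it C6 bears the aromatic ring, C2 is a ring methylene, and C5 is a stereocentre bearing sulfur, hydrogen and the cyanomethyl group. On geometries from B3LYP-D3(BJ)/def2-SVP throughout: electronic energies in the gas phase, with barriers from the separated molecules. Between B3LYP/def2-SVP and B3LYP-D3(BJ)/def2-SVP this step's barrier moves by -9.3 kcal/mol: from 12.6 kcal/mol to 3.3 kcal/mol. Of its class 453 steps are computed alike: for them that move has a median of -9.6 kcal/mol, and eight of ten lie between -11.5 kcal/mol and -7.5 kcal/mol: this step lies inside that span. A next step of this class computed alike: its barrier at B3LYP/def2-SVP plus the class's median, give or take 2.1 kcal/mol, is what to expect at B3LYP-D3(BJ)/def2-SVP: it held in eight of ten or more of these steps. For this step too the sum came within the allowance: 3.0 kcal/mol, 0.3 kcal/mol from its barrier at B3LYP-D3(BJ)/def2-SVP.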